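The forecaster saw only the drawn structures, the list of bonds that change, and the question asked; no number of the calculation was available to it. The reactant is `C[CH:1](C)[O:4][CH:6](O)[OH:9]`, and the products are `O[CH:6]=[O:4]` and `C[CH:1](C)[OH:9]`. In the reactant the isopropyl carbon C1 is bonded to O4, and O4 is bonded to C6, which also bears two hydroxyl groups, one of them with O9. In the products C1 is bonded to O9. Between the two pictures C1-O9 forms, C1-O4 breaks and C6-O9 breaks, and C6-O4 rises to a double bond. The reacting atoms C1, O4, C6 and O9 make a ring of four atoms at the transition state.

The forecaster reasoned that a saturated carbon held between two oxygens in a four-membered ring would overlap poorly with both, and it expected a costly step on that ground. The forecaster argued that C1 would take on positive character as it loosened from O4, and that the two methyl groups would stabilise this charge. The forecaster pictured an isopropyl cation paired with what it mistook for a formate-like fragment, in which both oxygens would share the negative charge; that fragment is really an alkoxide, with a saturated C6 and the formal charge on O4. This relief was expected to bring the barrier below that of a methyl or primary alkyl group, though the barrier would remain high. The forecaster mistakenly judged the two oxygens to be chemically alike, though O4 is an ether oxygen and O9 a hydroxyl oxygen, and so it expected C1 to stand at roughly equal and long distances from O4 and O9. The forecaster thought that this supposed symmetry of the four-centre arrangement would decide the position of the transition state, which it expected to be central.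

The energies are electronic energies at B3LYP-D3/TZVP in the gas phase, each side as the set optimised it, each molecule on its own: the energies and the saddle point come from the RGD1 data set, which assigned the saddle point to this reaction with a trained classifier and reports no path followed from it at a DFT level. Ours are the bond orders (Wiberg, IAO basis) and the IAO charges, at B3LYP-D3(BJ)/def2-SVP on the set's geometries.

At the saddle point the geometry of the ring has C1-O9 at 2.19 Å and C1-O4 at 2.36 Å and C6-O9 at 1.51 Å at the transition state. On the two distances from the migrating carbon: C1-O4 at the transition state, 2.36 Å, is longer than C1-O9, 2.19 Å. The bond orders give each bond's share of its change: C1-O9 has made 32% of its change in bond order at the transition state, C1-O4 has made 72% of its change in bond order, and C6-O9 has made 24% of its change in bond order. On the two breaking bonds: at the transition state, C1-O4 is further along than C6-O9. The bond that becomes the carbonyl group has a C6-O4 bond order of 1.31 at the transition state. The charges in the ring come out as 0.16 e on C1 and -0.62 e on O4, with -0.52 e on O9. Over the whole set, the three forming and breaking bonds have made 43% of their change in bond order on average, and the calculation gives a synchronicity of 0.66 at the transition state.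

For the energies the calculation gives a barrier above the reactant that comes to 61.6 kcal/mol. The two sides differ by a reaction energy of 2.6 kcal/mol. For the back reaction the calculation gives a 59.0 kcal/mol reverse barrier above the separate products.

On the forming bond: the blind forecast of 2.05 Å for C1-O9 at the transition state is 0.14 Å shorter than the calculated value and counts as a hit. On the bond from C1 to its original oxygen: the forecast of 2.00 Å for C1-O4 is 0.36 Å shorter than the calculated value. On the position of the saddle point: the blind forecast that the transition state would be central holds: the transition state is central. On the height of the step: the blind forecast of 44.0 kcal/mol for the barrier lies 17.6 kcal/mol under the calculated value.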